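`c1ccc([C:4](=[O:9])[N-:7][N+:8]#[C:5]c2ccncc2)cc1>>c1ccc(-[c:4]2[o:9][c:5](-c3ccncc3)[n:8][n:7]2)cc1`

`c1ccc([C:4](=[O:9])[N-:7][N+:8]#[C:5]c2ccoc2)cc1>>c1ccc(-[c:4]2[o:9][c:5](-c3ccoc3)[n:8][n:7]2)cc1`

One class holds both reactions shown: taken from left to right as drawn, either one is a ring closure of an N-acyl nitrile imine to a 1,3,4-oxadiazole.

The single change between the two structures is the ring on C5: the 4-pyridyl member carries a pyridine ring, joined through the ring carbon opposite its nitrogen, and the 3-furyl member carries a furan ring, joined through a ring carbon that is not bonded to its oxygen. On the left-hand side of each reaction stands one open-chain molecule. Its carbonyl carbon C4 bears a phenyl ring and the double-bonded O9, and is joined to N7, which carries a formal negative charge. N7 is bonded to N8, which carries a formal positive charge, and N8 is triple-bonded to C5. On the right-hand side stands one molecule with no formal charges and a five-membered ring of C4, O9, C5, N8 and N7. The right-hand side has a bond that the left-hand side lacks, C5-O9, and this new bond closes the ring. C4-O9 drops to a single bond and N7-C4 rises to a double bond. The triple bond of C5-N8 is gone, and the ring has a double bond there as drawn. On both sides the changed group sits directly on C5, an atom whose bonds change: at the end of the chain on the left-hand side, and on the ring carbon between O9 and N8 on the right-hand side. The nitrogen of the 4-pyridyl member's group and the oxygen of the 3-furyl member's group stand outside the atoms whose bonds change.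

Only the kind of energy changes; level and medium stay B3LYP-D3(BJ)/def2-SVP and the gas phase; for both members the reaction energy is taken between the reactant and the product, each at its lowest located minimum, right-hand side less left-hand side; the four numbers rest on the structures optimised at B3LYP-D3(BJ)/def2-SVP, on which the harmonic frequencies are computed at the same level; lower means further towards the negative; at 1.0 kcal/mol or less apart, two reaction energies are too close to call; in the free energies the temperature is 298.15 K and each molecule is an ideal gas at 1 atm.

In electronic energy the reaction energy of the 4-pyridyl member is -32.9 kcal/mol and that of the 3-furyl member -32.5 kcal/mol: too close to call, the difference being 0.4 kcal/mol.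

The 4-pyridyl member has a reaction energy of -29.3 kcal/mol in free energy, the 3-furyl member one of -28.2 kcal/mol; the difference comes to 1.1 kcal/mol, and the lower value belongs to the 4-pyridyl member.

Subtracting the 4-pyridyl member's reaction energy from the 3-furyl member's gives the energy of a formal exchange: the 3-furyl member's reaction forwards, the 4-pyridyl member's backwards.

From electronic energy to free energy, +3.6 kcal/mol is the shift of the 4-pyridyl member's reaction energy and +4.3 kcal/mol that of the 3-furyl member's; with its sign, the difference is +0.4 kcal/mol before and +1.1 kcal/mol after the change, 0.7 kcal/mol apart.

For this class the count runs over 56 pairs, which draw on 53 reactions: 0.3 kcal/mol is the median size of a difference's change, 3.7 kcal/mol that of a reaction energy's shift; in eight pairs out of ten the change is 0.7 kcal/mol or less; a lower member is named in electronic energy in 30 pairs; in free energy that member stays lower in 29, gives way in none, and the call is too close in 1; this pair is one of the pairs counted for the class.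

On a further pair from this class, the difference in free energy can be put equal to the one in electronic energy, a rule that is off by 0.7 kcal/mol or less eight times out of ten; of the 30 ranked pairs the ranking survives in 29; a difference changes by 0.3 kcal/mol in the median, a reaction energy on its own shifts by 3.7 kcal/mol: at least twice as much; the 0.7 kcal/mol reflects how the differences scatter, not how accurate the harmonic treatment is.

In this pair the difference changes by 0.7 kcal/mol, within the rule's 0.7 kcal/mol; no ranking can be given in electronic energy; in free energy the 4-pyridyl member is the lower.

How often such an estimate holds was counted on some computed cases of the class; for further cases it may hold less often.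

B3LYP-D3(BJ)/def2-SVP puts the electronic reaction energies too high: on the same geometries ωB97M-V/def2-TZVP gives -42.0 kcal/mol for the 4-pyridyl member and -41.5 kcal/mol for the 3-furyl member.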